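Start with the bonds that have to be made and broken, and read them off the labels in `C1CCN([CH2:2]/[CH:7]=[CH:8]\[CH:1]=[CH:6]/[CH:9]=[CH2:3])C1>>C1CCN(/[CH:2]=[CH:7]/[CH:8]=[CH:1]\[CH:6]=[CH:9]/[CH3:3])C1`. As drawn, from left to right, this step is a [1,7]-sigmatropic hydrogen shift. Which bonds are they? H2-C3 forms and H2-C2 breaks: one bond is made, one is broken, and H2 is the atom they share.

What do you have on the left? You have a five-membered pyrrolidine ring whose nitrogen carries an open chain of seven carbons, labelled in order C2, C7, C8, C1, C6, C9, C3. C2 is the carbon on the nitrogen, a methylene group that holds H2 and one other hydrogen. C3 is the other end of the chain, a terminal methylene group. Between them stand three double bonds, C7-C8, C1-C6 and C9-C3, joined by the single bonds C8-C1 and C6-C9. The chain is drawn cis across C7-C8 and across C1-C6.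

What happens along the chain? Every bond between C2 and C3 changes its order. C2-C7 rises to a double bond, C7-C8 drops to a single bond, C8-C1 rises to a double bond, C1-C6 drops to a single bond, C6-C9 rises to a double bond, and C9-C3 drops to a single bond.

What stands at the reacting atoms? C2 bears the ring nitrogen on both sides of the arrow, and C3 bears only hydrogens. C7, C8, C1, C6 and C9 each carry one hydrogen and no other group. None of the ring bonds changes, and no atom in either structure carries a formal charge.

And what is new on the right? C3 now bears three hydrogens, the former H2 among them, as a methyl group, and C2 bears one hydrogen beside the nitrogen. The nitrogen and C8 stand trans across the new double bond C2-C7, and the chain is drawn cis across C8-C1 and C6-C9.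

Both barriers count from the reactant at its lowest located minimum, at B3LYP-D3(BJ)/def2-SVP, with geometries and harmonic frequencies of that level, as an ideal gas at 298.15 K and 1 atm; in this class one molecule passes through the saddle point. Added here are the changes in zero-point energy and thermal enthalpy and the entropy term, which is minus the temperature times the change in entropy. A correction of -0.9 kcal/mol leads from 17.2 kcal/mol in electronic energy to 16.3 kcal/mol in free energy. In the 333 reactions counted for this class the median correction is -0.6 kcal/mol, four in five from -1.4 kcal/mol to 0.0 kcal/mol; here it lies inside that range. Among these reactions a correction of -0.6 kcal/mol brought the electronic barrier to the one in free energy, within a margin of 0.8 kcal/mol, in at least four cases in five. Here: 16.6 kcal/mol with the median correction, 16.3 kcal/mol by the calculation: 0.3 kcal/mol apart, inside the margin. With the geometries unchanged, a better level, ωB97M-V/def2-TZVP, gives this step an electronic barrier of 24.3 kcal/mol.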